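The forecaster could see the drawn structures and which bonds change; it could see no computed number. The reaction as drawn is `C(CC(C)(C)C)[N:4]1C[C@H](CC1)CNC(c1onc(c1)C(C)C)=O.[CH3:2][Br:8]>>CC(C)c1cc(C(=O)NC[C@H]2CC[N@@+:4](CCC(C)(C)C)([CH3:2])C2)on1.[Br-:8]`. The substrate has a saturated ring of five atoms, and an amide arm joins that ring to a second ring, which carries an isopropyl group. The nitrogen of the saturated ring is N4, and it also bears a chain ending in a tert-butyl group. The methyl carbon of the bromomethane is C2, and its bromine is Br8. N4-C2 forms and C2-Br8 breaks. On the product side N4 bears four carbons and a positive charge, and bromide is the anion. In kind, the step is a substitution of halide by a tertiary amine.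

The forecaster reasoned that two neutral molecules become a pair of ions, which should make the step hard. It expected several features to ease the step: a fairly basic nitrogen with an exposed lone pair, an open methyl carbon and a good leaving group. The forecaster thought the tert-butyl group was too distant from N4 to matter much. It reasoned that the large substrate should help to stabilize the developing charge. The forecaster assumed that joining two molecules into one would add a free-energy cost on top of the electronic barrier. For the transition state, the forecaster pictured C2-Br8 stretched well beyond a normal bond. It expected N4-C2 to be moderately longer than a finished bond to a quaternary nitrogen.

OrbMol v2 (a neural network potential) produced both energies and geometries. Values are gas-phase free energy (low modes treated after Grimme, 1 atm and 298 K), counted from the isolated molecules, unless noted. The calculation gives this step a 34.8 kcal/mol barrier. The blind guess of 22.0 kcal/mol for the barrier proved 12.8 kcal/mol too low. The path started from a single starting conformer.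

Next comes the saddle point itself. GFN2-xTB supplied the Wiberg bond orders and the charges. Its geometry has an angle N4-C2-Br8 of 178° in the transition state. The two changing bonds appear there as N4-C2 with a bond order of 0.37 at the saddle and C2-Br8 with a bond order of 0.57. On the two reacting molecules, the substrate has given up charge at the saddle point, and the bromomethane has taken up charge at the transition state.

Now the carbon-bromine bond. In the reactant the calculation finds C2-Br8 of length 1.94 Å at the reactant end, and the optimised saddle point has a C2-Br8 distance of 2.45 Å at the saddle point. The forecast of 2.48 Å for C2-Br8 came out 0.03 Å too long.

The bond to nitrogen comes next. The product has N4-C2 at 1.50 Å at the product end. The computed structure of the saddle point shows N4-C2 at 1.97 Å at the saddle point. The guess of 2.08 Å for N4-C2 came out 0.11 Å too long. The potential was fitted to ωB97M-V/def2-TZVPD.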